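The question is which bonds change between the labelled atoms of this step, and what barrier the calculation gives for it. In `C[N-:9][N+:8]#[C:3]C(F)(F)F` a trifluoromethyl group sits on C3 and a methyl group on N9, while in `CO[C:2](C)=[CH2:7]` a methoxy group and a methyl group both sit on C2, and C7 is a terminal methylene carbon. The product as drawn is `CO[C@@:2]1(C)[C:3](C(F)(F)F)=[N:8][N:9](C)[CH2:7]1`. As drawn, from left to right, this step is a 1,3-dipolar cycloaddition of a nitrile imine to an alkene. Between C3 and N8 the drawing has a triple bond, with a formal positive charge on N8 and a formal negative charge on N9. Two bonds form: C3-C2 joins the carbon bearing the trifluoromethyl group to the carbon bearing the methoxy group, and N9-C7 joins the methylated nitrogen to the methylene carbon. C3-N8 drops to a double bond, and C2-C7 drops to a single bond. Both formal charges are gone in the product, where C2, C3, N8, N9 and C7 make up a five-membered ring. C2 there has four different substituents and is drawn as a stereocentre. The zero of every barrier is the separated molecules; the level is B3LYP-D3(BJ)/def2-SVP throughout, and the kind of energy is electronic; the structures are the gas-phase ones throughout, and a solvent model is laid on them in single-point calculations. For this step a barrier of 7.1 kcal/mol in the gas phase stands beside one of 8.7 kcal/mol in a conductor-like polarizable continuum model of acetonitrile: the change of medium shifts the barrier by +1.6 kcal/mol. With 217 steps of this class counted, a median shift of +2.2 kcal/mol is found, and a span of +1.4 kcal/mol to +3.0 kcal/mol for eight of ten; this step belongs to those counted and lies within that span. Turning to a further step of this class, the barrier in the gas phase plus 2.2 kcal/mol serves as the estimate of the one in the conductor-like model of acetonitrile, plus or minus 0.8 kcal/mol (so far does the span reach from its median); the margin is as wide as the shift scatters in the class and says nothing of a model's accuracy. On the present step 7.1 kcal/mol plus 2.2 kcal/mol comes out at 9.3 kcal/mol; the barrier computed in the conductor-like model of acetonitrile is 8.7 kcal/mol; the two lie 0.6 kcal/mol apart, inside the margin; without the 2.2 kcal/mol of the rule the gap is 1.6 kcal/mol.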